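`O=[S:1]1(=O)[CH2:2][CH:4]=[C:8](c2ncco2)[C@@H:5]1c1ccccc1>>O=[S:1]=O.c1ccc(/[CH:5]=[C:8](/c2ncco2)[CH:4]=[CH2:2])cc1`

`CC[C:8]1=[CH:4][CH2:2][S:1](=O)(=O)[C@@H:5]1c1ccccc1>>CC/[C:8]([CH:4]=[CH2:2])=[CH:5]/c1ccccc1.O=[S:1]=O`

The two reactions shown share their class: either one, taken from left to right as drawn, is a cheletropic loss of sulfur dioxide from a 3-sulfolene to a diene.

Both members, the oxazol-2-yl member and the ethyl member, have one molecule on the left-hand side and two on the right-hand side. On the left stands a five-membered ring of S1, C2, C4, C8 and C5, in which S1 carries two oxygen atoms, C2 is a methylene carbon, C4-C8 is the double bond and C5 carries a phenyl group. On the right stand sulfur dioxide, which holds S1 and its two oxygen atoms, and an open-chain diene, which holds the four carbons C2, C4, C8 and C5 in that sequence. C2-S1 and C5-S1 break, and S1 is bonded to oxygen alone on the right. In the carbon chain, C2-C4 rises to a double bond, C8-C5 rises to a double bond, and C4-C8 drops to a single bond.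

The one group that differs stands on C8: an oxazol-2-yl ring in the oxazol-2-yl member, an ethyl group in the ethyl member. On the left-hand side that group sits on a ring carbon of the C4-C8 double bond, next to C5, one of the two carbons bonded to S1. On the right-hand side it sits on the same atom, C8, now an inner carbon of the diene, between the C4-C8 single bond and the C8-C5 double bond.

A reaction energy is, for both members, the difference between the separate, relaxed molecules of the two sides, left-hand side subtracted from right-hand side; structures are not part of the comparison: reactants and products are those optimised at B3LYP-D3(BJ)/def2-SVP for both levels; a difference of 1.0 kcal/mol or less is too close to call; above that, the lower reaction energy is the more negative or less positive one; only the level changes; the reaction energies stay electronic and in the gas phase.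

The reaction energies at B3LYP-D3(BJ)/def2-SVP are 9.2 kcal/mol (the oxazol-2-yl member) and 10.6 kcal/mol (the ethyl member): a difference of 1.4 kcal/mol, and the oxazol-2-yl member lies lower.

Taken at ωB97M-V/def2-TZVP, the reaction energy is 18.6 kcal/mol in the oxazol-2-yl member's case and 19.3 kcal/mol in the ethyl member's: a difference of 0.7 kcal/mol, too close to call.

On paper, the ethyl member's reaction forwards and the oxazol-2-yl member's backwards add up to an exchange, whose energy is the ethyl member's reaction energy less the oxazol-2-yl member's.

The shifts from B3LYP-D3(BJ)/def2-SVP to ωB97M-V/def2-TZVP are +9.4 kcal/mol (the oxazol-2-yl member) and +8.7 kcal/mol (the ethyl member); that takes the difference from +1.4 kcal/mol to +0.7 kcal/mol: a change of 0.7 kcal/mol.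

For this class the count runs over 397 pairs, which draw on 293 reactions: this change of level shifts a reaction energy by 9.1 kcal/mol and the difference within a pair by 0.7 kcal/mol, median sizes; in eight pairs out of ten the difference changes by at most 1.5 kcal/mol; a lower member is named at B3LYP-D3(BJ)/def2-SVP in 300 pairs; at ωB97M-V/def2-TZVP that member stays lower in 269, gives way in none, and the call is too close in 31; this pair was itself counted.

If a further pair from the class is to be judged, the difference at ωB97M-V/def2-TZVP can be put equal to the one at B3LYP-D3(BJ)/def2-SVP, a rule that is off by 1.5 kcal/mol or less eight times out of ten; of the 300 ranked pairs the ranking survives in 269; one reaction energy alone shifts by 9.1 kcal/mol in the median, at least double the 0.7 kcal/mol of a difference; agreement between the two settings is counted; the accuracy of either level is a separate matter.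

This pair's own difference changes by 0.7 kcal/mol between the two settings, within the rule's 1.5 kcal/mol; and a ranking is possible at B3LYP-D3(BJ)/def2-SVP (the oxazol-2-yl member lower) but not at ωB97M-V/def2-TZVP.

How often such an estimate holds was counted on some computed cases of the class; for further cases it may hold less often.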